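Both reactants are six-membered lactones, the methoxy member `CO[C:2]1=[C:5](Cl)[CH2:7][O:3][C:1](=O)[CH2:8]1` and the difluoromethyl member `O=[C:1]1[CH2:8][C:2](C(F)F)=[C:5](Cl)[CH2:7][O:3]1`. Their rings run from the carbonyl carbon C1 through the ring oxygen O3 to the methylene carbon C7, then to C5, which bears chlorine, then to C2 and the methylene carbon C8, and back to C1. A double bond joins C2 and C5. The one thing that differs is the group on C2: a methoxy group in one member, a difluoromethyl group in the other.

What has to happen can be read from the two sides of the reaction. C8-C1 and C7-O3 break, and carbon dioxide leaves. C8-C2, C5-C7 and O3-C1 rise to double bonds, and C2-C5 drops to a single bond. The remaining diene is `[CH2:7]=[C:5](Cl)[C:2](=[CH2:8])OC` for the methoxy member and `[CH2:7]=[C:5](Cl)[C:2](=[CH2:8])C(F)F` for the difluoromethyl member. The varied group stands on a reacting atom, with C8 and C5 beside it.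

What should that group do to the barrier? The forecaster pictured positive charge developing at C7 and passing through the C2-C5 double bond onto C2. It reasoned that a methoxy group on C2 would stabilize that charge directly. It expected a difluoromethyl group to destabilize the same charge and push the barrier upward. The forecaster judged that the effect would act through one double bond and would not sit at a breaking bond. It expected the methoxy member to have the lower barrier, and it guessed a definite gap between the two members.

Unless something else is named, an energy here is an electronic energy at ωB97M-V/def2-TZVP on geometries from B3LYP-D3(BJ)/def2-SVP in the gas phase, and a barrier is counted from the reactant at its lowest located minimum. On the direction of the effect: the blind forecast that the methoxy member would have the lower barrier holds: the barrier in electronic energy above the reactant at its lowest located minimum at ωB97M-V/def2-TZVP//B3LYP-D3(BJ)/def2-SVP in the gas phase for the methoxy member, 35.8 kcal/mol, is lower than that for the difluoromethyl member, 51.6 kcal/mol. The blind forecast of 3.0 kcal/mol for the gap by which the methoxy member would lie below the other, both barriers taken in electronic energy above the reactant at its lowest located minimum at ωB97M-V/def2-TZVP//B3LYP-D3(BJ)/def2-SVP in the gas phase, came out 12.8 kcal/mol too small. From one member to the other, the barrier in electronic energy above the reactant at its lowest located minimum at ωB97M-V/def2-TZVP//B3LYP-D3(BJ)/def2-SVP in the gas phase of the difluoromethyl member lies 15.8 kcal/mol above that of the methoxy member. On the level of the geometries, the barrier in electronic energy above the reactant at its lowest located minimum at B3LYP-D3(BJ)/def2-SVP in the gas phase for the methoxy member, 32.5 kcal/mol, is lower than that for the difluoromethyl member, 46.0 kcal/mol.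

What differs at the transition state? The bond orders are of Wiberg's kind, in the IAO basis, at B3LYP-D3(BJ)/def2-SVP. C2 is bonded to C8, and C8 holds a breaking bond. The bond to ask about now is C8-C1. The share of its change in bond order that C8-C1 has made at the transition state of the methoxy member, 25%, is smaller than that at the transition state of the difluoromethyl member, 40%.

The other breaking bond is C7-O3, on the opposite side of the ring. The share of its change in bond order that C7-O3 has made at the transition state of the methoxy member, 70%, and that at the transition state of the difluoromethyl member, 67%, are about the same. At the transition state of the methoxy member, C7-O3 is further along than C8-C1, and at the transition state of the difluoromethyl member, C8-C1 is less advanced than C7-O3. Both breaking bonds can also be taken as one mean share: the mean share of their change in bond order that the two breaking bonds have made at the transition state of the methoxy member, 47%, is smaller than that at the transition state of the difluoromethyl member, 54%.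

How evenly do the bonds change? The synchronicity at the transition state of the difluoromethyl member, 0.75, is larger than that at the transition state of the methoxy member, 0.53.

Where does the transition state stand on the path? The transition state is central in both members.

And where does the step end? The reaction energy in electronic energy between the separate, relaxed molecules of the two sides at ωB97M-V/def2-TZVP//B3LYP-D3(BJ)/def2-SVP in the gas phase for the methoxy member, -3.0 kcal/mol, is lower than that for the difluoromethyl member, 1.7 kcal/mol.

Does the share of change in C8-C1 go along with the barrier here?

In this pair the lower barrier in electronic energy above the reactant at its lowest located minimum at ωB97M-V/def2-TZVP//B3LYP-D3(BJ)/def2-SVP in the gas phase goes with the smaller share of its change in bond order that C8-C1 has made at the transition state.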